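The opening thought on seeing `CC[S:6]C.O=[N+]([O-])c1cccc([C:9](=[O:7])[O:5][OH:4])c1>>CC[S@@:6](C)=[O:4].O=[N+]([O-])c1cccc([C:9]([OH:7])=[O:5])c1` would be of S6 attacking the outer peroxide oxygen O4 along the axis of the weak oxygen-oxygen bond. As drawn, from left to right, this step is an oxidation of a sulfide or thiophene at sulfur by a peracid. Partner A is `CC[S:6]C`, which bears S6, and partner B is `[O:7]=[C:9]([O:5][OH:4])c1cccc([N+](=O)[O-])c1`, which bears H4, O4, O5, O7 and C9. S6 carries an ethyl group and a methyl group. In partner B, C9 bears the carbonyl oxygen O7 and the chain through O5 to O4, which ends in H4, and a nitro group stands meta to the ring carbon that bears C9. As drawn, S6-O4 and H4-O7 form, O4-H4 and O4-O5 break, O5-C9 rises to a double bond and C9-O7 drops to a single bond.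

The forecaster pictured one cyclic displacement in which H4 would move from O4 to O7 in the same step. The forecaster reasoned that the alkyl carbons would push electron density onto S6 and make it an excellent nucleophile. The forecaster argued that the nitro group would weaken the oxygen-oxygen bond and would stabilise negative charge gathering on O5 and O7. Both effects should make the attack of sulfur easy and should favour a low climb. The forecaster expected an early transition state with the oxygen-oxygen bond stretched modestly and the new sulfur-oxygen bond still long. The forecaster reasoned that trading a weak peroxide bond for a strong sulfur-oxygen bond would reinforce that early character. In such a structure H4 should stay close to O4, and its new contact to O7 should remain long.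

The account now turns to the calculation. Unless something else is named, an energy here is an electronic energy at ωB97M-V/def2-TZVP on geometries from B3LYP-D3(BJ)/def2-SVP in the gas phase, and a barrier is counted from the separated molecules. The climb to the saddle point comes out as an 11.4 kcal/mol barrier in electronic energy above the separated molecules at ωB97M-V/def2-TZVP//B3LYP-D3(BJ)/def2-SVP in the gas phase. The blind forecast of 9.0 kcal/mol for the barrier in electronic energy above the separated molecules at ωB97M-V/def2-TZVP//B3LYP-D3(BJ)/def2-SVP in the gas phase lies 2.4 kcal/mol under the calculated value.

Which partner carries the cost of reaching that geometry? The electronic distortion energy of partner A at B3LYP-D3(BJ)/def2-SVP in the gas phase, 0.6 kcal/mol, is smaller than that of partner B, 20.7 kcal/mol. The contact itself is worth an electronic interaction energy of -20.5 kcal/mol between the two distorted partners at the transition state at B3LYP-D3(BJ)/def2-SVP in the gas phase. Among the frontier orbitals, partner A offers the HOMO of partner A at -5.9 eV at B3LYP-D3(BJ)/def2-SVP, and partner B offers the LUMO of partner B at -3.0 eV at B3LYP-D3(BJ)/def2-SVP. The gap from the HOMO of partner A to the LUMO of partner B at B3LYP-D3(BJ)/def2-SVP, 2.9 eV, is smaller than the gap from the HOMO of partner B to the LUMO of partner A at B3LYP-D3(BJ)/def2-SVP, 9.3 eV.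

Electron flow between the partners comes next. By bond order is meant the Wiberg bond order in the IAO basis, by charge the IAO charge, at B3LYP-D3(BJ)/def2-SVP. Here partner A has given up 0.39 e of charge at the transition state, and partner B has taken up 0.39 e of charge at the transition state. The sulfur atom goes from a charge of 0.12 e on S6 at the reactant end of the path to a charge of 0.36 e on S6 at the transition state.

The path has a single stage. For the peroxide link the optimised structures have O4-O5 at 1.42 Å at the reactant end of the path and O4-O5 at 1.77 Å at the transition state. The sulfur contact stands as S6-O4 at 2.23 Å, on the way to S6-O4 at 1.53 Å at the product end of the path.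

The proton remains to be placed. Its bond to the peroxide oxygen appears as O4-H4 at 1.00 Å at the reactant end of the path and O4-H4 at 1.00 Å at the transition state. The forecast of 1.01 Å for O4-H4 is 0.01 Å longer than the calculated value and counts as a hit. Its contact to the carbonyl oxygen appears as H4-O7 at 1.75 Å. The forecast of 1.65 Å for H4-O7 is 0.10 Å shorter than the calculated value and counts as a hit.

How far has each bond come at the saddle point? S6-O4 has covered 32% of the way to its product bond order, and O4-O5 has covered 42% of the way to its product bond order. H4-O7 has covered 16% of the way to its product bond order, and O4-H4 has covered -2% of the way to its product bond order. Around C9 stand O5-C9 with a bond order of 1.27 and C9-O7 with a bond order of 1.60. The four forming and breaking bonds have made 22% of their change in bond order on average. The blind forecast that the transition state would be early holds: the saddle point is early.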